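The reactant `O=[C:3]1[CH:5]=[C:2](Cl)[C@@H:8]1C1CC1` is a four-membered ring. A carbonyl oxygen sits on C3, a chlorine on C2 and a cyclopropyl group on C8, while C5 carries a hydrogen. The ring double bond joins C5 and C2, and a single bond joins C3 and C8. The step as drawn is `O=[C:3]1[CH:5]=[C:2](Cl)[C@@H:8]1C1CC1>>O=[C:3]=[CH:5]/[C:2](Cl)=[CH:8]/C1CC1`. As drawn, from left to right, this step is an electrocyclic ring opening of a cyclobutenone to a vinylketene. Read from the two sides, C3-C8 breaks, C3-C5 rises to a double bond, C2-C8 rises to a double bond and C5-C2 drops to a single bond.

The forecaster pictured the barrier as set by the opening of the ring and by the cost of twisting the breaking bond. It reasoned that the four-membered ring would give back energy as it opened. It reasoned that the cyclopropyl group on C8 would rotate outward and lower the barrier a little. It expected the chlorine on C2 to have a small effect on the barrier. The forecaster judged the ring to be fairly robust and the ketene product to be high in energy, so it expected the opening to be uphill with an easy closure back.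

The level is ωB97M-V/def2-TZVP//B3LYP-D3(BJ)/def2-SVP in the gas phase and the energies are given in electronic energy, unless something else is named; a barrier is counted from the reactant at its lowest located minimum. The calculation finds a 26.0 kcal/mol barrier in electronic energy above the reactant at its lowest located minimum at ωB97M-V/def2-TZVP//B3LYP-D3(BJ)/def2-SVP in the gas phase. On the climb to the saddle point, the blind forecast of 28.0 kcal/mol for the barrier in electronic energy above the reactant at its lowest located minimum at ωB97M-V/def2-TZVP//B3LYP-D3(BJ)/def2-SVP in the gas phase came out 2.0 kcal/mol too high, which counts as a hit.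

On the geometries optimised at B3LYP-D3(BJ)/def2-SVP, the saddle point's and those of the minima on both sides, the barrier in electronic energy above the reactant at its lowest located minimum in the gas phase comes to 22.3 kcal/mol at B3LYP-D3(BJ)/def2-SVP, 26.7 kcal/mol at M06-2X/6-31G(d), 25.1 kcal/mol at PBE0-D3(BJ)/def2-SVP, 25.9 kcal/mol at ωB97X-D/def2-TZVP and 26.0 kcal/mol at ωB97M-V/def2-TZVP. Taking the levels one at a time, set against B3LYP-D3(BJ)/def2-SVP, M06-2X/6-31G(d)//B3LYP-D3(BJ)/def2-SVP raises the barrier, counted from the reactant at its lowest located minimum, by 4.4 kcal/mol, both in electronic energy in the gas phase. Set against B3LYP-D3(BJ)/def2-SVP, PBE0-D3(BJ)/def2-SVP//B3LYP-D3(BJ)/def2-SVP raises the barrier, counted from the reactant at its lowest located minimum, by 2.9 kcal/mol, both in electronic energy in the gas phase. In the same comparison, set against B3LYP-D3(BJ)/def2-SVP, ωB97X-D/def2-TZVP//B3LYP-D3(BJ)/def2-SVP raises the barrier, counted from the reactant at its lowest located minimum, by 3.7 kcal/mol, both in electronic energy in the gas phase.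

The step leads to `O=C=C/C(Cl)=C/C1CC1`. The opening shows a reaction energy in electronic energy between the minima at the two ends of the path at ωB97M-V/def2-TZVP//B3LYP-D3(BJ)/def2-SVP in the gas phase that comes to -1.0 kcal/mol. The two minima show a reaction energy in electronic energy between the minima at the two ends of the path at B3LYP-D3(BJ)/def2-SVP in the gas phase that comes to -3.4 kcal/mol. The two sides show a reaction energy in electronic energy between the separate, relaxed molecules of the two sides at ωB97M-V/def2-TZVP//B3LYP-D3(BJ)/def2-SVP in the gas phase that comes to -1.7 kcal/mol. The blind forecast of 6.0 kcal/mol for the reaction energy in electronic energy between the separate, relaxed molecules of the two sides at ωB97M-V/def2-TZVP//B3LYP-D3(BJ)/def2-SVP in the gas phase came out 7.7 kcal/mol too high.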